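Start with the groups on the reacting atoms, which you can read off the reaction as drawn: `C/[C:4](=[CH:8]/[C:5](C(F)(F)F)=[O:2])[O:6][C:7](=O)c1cccc(Cl)c1>>C[C:4](/[CH:8]=[C:5](/C(F)(F)F)[O:2][C:7](=O)c1cccc(Cl)c1)=[O:6]`. As drawn, from left to right, this step is a 1,5-shift of an acyl group between the two oxygens of an enol ester of a 1,3-dicarbonyl compound.

What do you find on each reacting atom of the reactant? C4 carries a methyl group, a double bond to C8 and a single bond to O6. C8 bears one hydrogen and links C4 to C5. C5 is a ketone carbon: it carries the trifluoromethyl group and a double bond to O2. O6 joins C4 to C7. And C7? It is the carbonyl carbon of the acyl group, with a doubly bonded oxygen of its own that is drawn the same on both sides, and it bears an aryl ring with a chlorine atom in a meta position. Now count along the atoms from O2 through C5, C8 and C4 to O6: they make a chain of five atoms, with the acyl group on O6 at one end and a bare carbonyl oxygen, O2, at the other.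

Which bonds have to change? C7 changes its oxygen partner: O2-C7 forms and O6-C7 breaks. One bond forms, one breaks, and four bonds of the chain keep their atoms and change their order. C4-O6 rises to a double bond, and C5-C8 rises to a double bond. O2-C5 drops to a single bond, and C8-C4 drops to a single bond. The methyl, trifluoromethyl and aryl groups stay on the carbons that carried them in the reactant, and C8 keeps its hydrogen.

What do you have in the product, `C[C:4](=[O:6])/[CH:8]=[C:5](\[O:2][C:7](=O)c1cccc(Cl)c1)C(F)(F)F`? It is again an enol ester, now with the acyl group on O2: C5 bears the trifluoromethyl group and the ester oxygen O2, and C4 is the ketone carbon, with O6 as its carbonyl oxygen.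

In this class one molecule passes through the saddle point; level, geometries and harmonic frequencies: B3LYP-D3(BJ)/def2-SVP; an ideal gas, 298.15 K, 1 atm; barriers count from the reactant at its lowest located minimum. A Gibbs free energy of activation adds to the electronic barrier the changes in zero-point energy, thermal enthalpy and, times minus the temperature, entropy. In electronic energy 15.8 kcal/mol, in free energy 16.0 kcal/mol: this reaction's correction comes to +0.2 kcal/mol. By itself the entropy term is +1.4 kcal/mol: on one molecule's way to the saddle point, translation and nearly all rotation stay as they were. Over 213 counted reactions of the class: a median of +0.7 kcal/mol, -0.2 kcal/mol to +1.6 kcal/mol for four in five; here it lies inside that range. What to try on a further reaction of the class: add 0.7 kcal/mol, allow a margin of 0.9 kcal/mol; at least four cases in five stayed inside that. This reaction's own sum, 16.5 kcal/mol, misses the computed 16.0 kcal/mol by 0.5 kcal/mol: inside the margin.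

How often such an estimate holds was counted on some computed cases of the class; for further cases it may hold less often.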